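`COC(=O)[C:5]1=[CH:3][CH:9]=[CH:4][C@H:2]1[SiH3:8]`

The reactant is a ring of five carbons, taken in order as C5, C3, C9, C4 and C2. The saturated ring carbon C2 carries one hydrogen and the silyl group, whose silicon is labelled Si8 and bears three hydrogens. C5, the ring neighbour of C2, carries the ester group, a methyl ester bound through its carbonyl carbon. C5 is double-bonded to C3, C9 is double-bonded to C4, and a single bond joins C3 to C9, so the ring holds a diene. C2 is joined by single bonds to C4 and C5. The reaction as drawn is `COC(=O)[C:5]1=[CH:3][CH:9]=[CH:4][C@H:2]1[SiH3:8]>>COC(=O)[C@:5]1([SiH3:8])[CH:3]=[CH:9][CH:4]=[CH:2]1`. The step drawn here, read from left to right, is a [1,5]-sigmatropic shift of a silyl group around a cyclopentadiene ring. Si8-C5 forms and Si8-C2 breaks. C2-C4 rises to a double bond, and so does C3-C9. C5-C3 drops to a single bond, and so does C9-C4. In the product the silyl group and the ester group both stand on C5, which is now the saturated ring carbon, while C2 keeps its hydrogen and has joined the diene. The ring still counts five carbons.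

The forecaster pictured silicon passing from C2 to C5 through a bridged arrangement, bound partially to both carbons at once. It thought that the long, polarisable bonds of silicon would hold such a position well. The forecaster expected silyl groups to shift with ease compared with hydrogen or alkyl groups. The ester group should lose its conjugation with the ring double bonds on arriving at a saturated carbon. The forecaster concluded that the step would be uphill and that the saddle point would lie late. It reasoned that the barrier would combine the intrinsic ease of silyl migration with a penalty for the lost conjugation. A single bridged saddle should leave no room for an intermediate or a hidden second stage. The forecaster expected the breaking of Si8-C2 and the forming of Si8-C5 to proceed in step.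

The bonds to follow along the path are the two at silicon, Si8-C5 and Si8-C2. The bond orders are of Wiberg's kind, in the IAO basis. For the energies along the way, barriers are counted from the minimum at the reactant end of the path; unless something else is named they are given in electronic energy, in the gas phase, at B3LYP-D3(BJ)/def2-SVP. On the climb, the place to look is the pair of distances from silicon to the two ring carbons. 27% into the stretch of the path in which the bonds change, the electronic energy at B3LYP-D3(BJ)/def2-SVP in the gas phase stands at 8.8 kcal/mol above the minimum at the reactant end of the path; Si8-C5 is 2.41 Å long (bond order 0.13), Si8-C2 is 1.99 Å long (0.70).

How high is the saddle point, and where does it lie? The climb to it amounts to a barrier of 16.0 kcal/mol in electronic energy above the minimum at the reactant end of the path at B3LYP-D3(BJ)/def2-SVP in the gas phase. Beside it stands a barrier of 13.5 kcal/mol in electronic energy above the minimum at the reactant end of the path at ωB97M-V/def2-TZVP//B3LYP-D3(BJ)/def2-SVP in the gas phase. On the height of the climb, the blind forecast of 17.0 kcal/mol for the barrier in electronic energy above the minimum at the reactant end of the path at B3LYP-D3(BJ)/def2-SVP in the gas phase lies 1.0 kcal/mol over the calculated value and counts as a hit. The transition state lies at 56% of the stretch of the path in which the bonds change. For the position of the saddle, the blind forecast that the transition state would be late does not hold: judged by how far the bond changes have come, the transition state is central.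

Do the two bonds at silicon change together, or one after the other? Si8-C5 is half changed at 53% of the stretch of the path in which the bonds change, and Si8-C2 is half changed at 53% of that stretch. The blind forecast that the two bonds would change together along the path is left without a verdict here. How many stages does the path have? The forecast that the path would run in one stage holds: the path has a single stage.

Beyond the saddle point, the same two bonds at silicon are the ones to read again, along with the energy. 76% into the stretch of the path in which the bonds change, the electronic energy at B3LYP-D3(BJ)/def2-SVP in the gas phase stands at 12.4 kcal/mol above the minimum at the reactant end of the path; Si8-C5 is 2.01 Å long (bond order 0.63), Si8-C2 is 2.38 Å long (0.16). At 76% of that stretch the path is not yet at its end: the energy there lies 5.8 kcal/mol above the minimum at the product end of the path. The calculation gives a 6.6 kcal/mol reaction energy in electronic energy between the minima at the two ends of the path at B3LYP-D3(BJ)/def2-SVP in the gas phase.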